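Start with what sits where in `[N-:2]=[N+:4]=[O:1].C[C:6]#[C:3]c1ccccc1Cl>>C[c:6]1[o:1][n:4][n:2][c:3]1-c1ccccc1Cl`. C6 carries a methyl group, and C3 carries a phenyl ring with a chlorine at the ortho position. C6 and C3 are joined by a triple bond. The other molecule is a bare three-atom chain: O1 on one end, N2 on the other, N4 in the middle. N2 is drawn with the formal negative charge and N4 with the formal positive one. Partner A is `[N-:2]=[N+:4]=[O:1]`, which bears O1, N2 and N4, and partner B is `C[C:6]#[C:3]c1ccccc1Cl`, which bears C3 and C6. The step drawn here, read from left to right, is a 1,3-dipolar cycloaddition of nitrous oxide to an alkyne. Two bonds form, O1-C6 and N2-C3, and the drawn product has a five-membered ring of C6, O1, N4, N2 and C3. The methyl group ends up on the carbon bonded to oxygen, and the aryl ring on the carbon bonded to nitrogen.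

What would one guess from the drawing alone? The forecaster reasoned that a strong double bond to N4 would make O1 reluctant to bond. It reasoned that N2 would be the nucleophilic end because of its formal negative charge, but this premise is probably mistaken: in nitrous oxide the oxygen is usually taken as the nucleophilic end. The forecaster thought the aryl group would help C3 carry developing charge, and that N2 would attack C3. C6 was thought to be the poorer partner for O1. From this one would expect N2-C3 to be further along than O1-C6 at the transition state, and the forecaster expected O1-C6 to be the longer of the two there. The forecaster argued that the linear chain would be hard to bend, and that the alkyne would have to give up triple-bond character. It expected both costs to go into the barrier.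

At the saddle point the calculation has a single imaginary frequency of 483i cm-1 and O1-C6 at 2.09 Å and N2-C3 at 2.08 Å at the transition state. The forecast of 2.40 Å for O1-C6 proved 0.31 Å too long. Turning to the nitrogen side, the forecast of 2.05 Å for N2-C3 proved 0.03 Å too short, which counts as a hit.

By bond order is meant the Wiberg bond order in the IAO basis, by charge the IAO charge, at B3LYP-D3(BJ)/def2-SVP. The two forming bonds show a bond order of 0.30 for O1-C6 at the transition state and a bond order of 0.35 for N2-C3. The old multiple bonds stand at a bond order of 1.40 for O1-N4, a bond order of 2.14 for N4-N2 and a bond order of 2.36 for C6-C3. O1-C6 stands at 25% of its change in bond order, and N2-C3 stands at 29% of its change in bond order. On the relative progress of the pair, the blind forecast that N2-C3 would be further along than O1-C6 at the transition state does not hold: N2-C3 and O1-C6 are about equally far along at the transition state. The optimised structure has a synchronicity of 0.93 at the transition state. The two forming bonds have made 27% of their change in bond order on average at the transition state. This is an early transition state. The path has a single stage.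

Which partner gives electrons? Partner B has given up 0.10 e of charge at the transition state, and partner A has taken up 0.10 e of charge at the transition state. On the orbitals, the gap from the HOMO of partner B to the LUMO of partner A at B3LYP-D3(BJ)/def2-SVP, 5.8 eV, is smaller than the gap from the HOMO of partner A to the LUMO of partner B at B3LYP-D3(BJ)/def2-SVP, 8.3 eV.

Now the height of the climb. The level is M06-2X/def2-TZVP//B3LYP-D3(BJ)/def2-SVP in the gas phase, the energies are given in electronic energy and a barrier is counted from the complex of the two partners, unless something else is named. The calculation gives a 37.4 kcal/mol barrier above the complex of the two partners, in electronic energy at M06-2X/def2-TZVP//B3LYP-D3(BJ)/def2-SVP in the gas phase. The blind forecast of 29.0 kcal/mol for the barrier in electronic energy above the complex of the two partners at M06-2X/def2-TZVP//B3LYP-D3(BJ)/def2-SVP in the gas phase proved 8.4 kcal/mol too low.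

What does it cost to bend each partner into shape? The electronic distortion energy of partner B at B3LYP-D3(BJ)/def2-SVP in the gas phase, 12.0 kcal/mol, is smaller than that of partner A, 30.8 kcal/mol. The 30.8 kcal/mol of electronic energy to distort partner A, the 12.0 kcal/mol of electronic energy to distort partner B and the electronic interaction energy of -17.2 kcal/mol between them add up to the barrier of 25.6 kcal/mol in electronic energy above the separated molecules at B3LYP-D3(BJ)/def2-SVP in the gas phase.

Last, the far side of the saddle point. The new bonds finish as O1-C6 measuring 1.33 Å at the product end of the path and N2-C3 measuring 1.38 Å. The step ends with a -35.8 kcal/mol reaction energy between the minima at the two ends of the path, in electronic energy at M06-2X/def2-TZVP//B3LYP-D3(BJ)/def2-SVP in the gas phase.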